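The forecaster saw the two drawn reactants, the drawn product, the list of bonds that change and the level of the calculation; it saw no geometry, no energy and no bond order. The whole labelled reaction is `N#CC[N:4]=[N+:3]=[N-:8].N#C[C:6]#[CH:5]>>N#CC[n:4]1[n:3][n:8][c:6](C#N)[cH:5]1`. As to the names used below, partner A is `N#CC[N:4]=[N+:3]=[N-:8]`, which bears N3, N4 and N8, and partner B is `[CH:5]#[C:6]C#N`, which bears C5 and C6. In partner A the three nitrogen atoms stand in a row, with the cyanomethyl group on N4 and with N8 at the open end. In partner B the carbon C5 carries a hydrogen atom and C6 carries the cyano group. The product `N#CC[n:4]1[cH:5][c:6](C#N)[n:8][n:3]1` is a five-membered ring. N4-C5 forms and N8-C6 forms, and no bond of either reactant is broken outright.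

The forecaster reasoned that the cyano group on C6 pulls electrons out of the triple bond and pushes its empty orbital down in energy. It reasoned further that the filled orbital of partner A and the empty orbital of partner B would therefore carry the main interaction. The cyanomethyl group on N4 was thought to take back a part of this help, since it should make the three-nitrogen unit a poorer nucleophile. The net result was expected to be a barrier under that of an alkyne without such a group. For the geometry, the forecaster argued that the larger orbital weights should lie on N4 and on C5, so that this contact should be the shorter of the two at the saddle point. The contact of N8 with C6 was expected to stay longer, because the forecaster judged N8 the poorer nucleophile and C6 the substituted carbon. Both distances were expected to be long, and the saddle point itself was expected to be central.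

The geometry comes first. In the optimised saddle point the contact at the substituted nitrogen appears as N4-C5 measuring 2.06 Å at the transition state. On this distance, the forecast of 2.15 Å for N4-C5 is 0.09 Å longer than the calculated value and counts as a hit. The contact at the open end of partner A is found as N8-C6 measuring 2.35 Å. The forecast of 2.32 Å for N8-C6 is 0.03 Å shorter than the calculated value and counts as a hit. For scale, the closed ring has N4-C5 measuring 1.35 Å at the product end of the path and N8-C6 measuring 1.37 Å.

How far have the bonds come at that point? A convention is needed here: by bond order is meant the Wiberg bond order in the IAO basis, by charge the IAO charge, at B3LYP-D3(BJ)/def2-SVP. The saddle point shows a bond order of 0.34 for N4-C5 at the transition state and a bond order of 0.23 for N8-C6. Beside these stand a bond order of 2.23 for N3-N8 and a bond order of 2.42 for C5-C6. Counted as shares of the whole change, N4-C5 has made 26% of its change in bond order, and N8-C6 has made 18% of its change in bond order. For the pair, the two forming bonds have made 22% of their change in bond order on average. Regarding the place of the saddle point on the path, the blind forecast that the transition state would be central does not hold: the transition state is early. The electron flow between the molecules can be followed as well: partner A has given up 0.09 e of charge at the transition state, and partner B has taken up 0.09 e of charge at the transition state. Among the frontier orbitals, the gap from the HOMO of partner A to the LUMO of partner B at B3LYP-D3(BJ)/def2-SVP, 6.2 eV, is smaller than the gap from the HOMO of partner B to the LUMO of partner A at B3LYP-D3(BJ)/def2-SVP, 7.1 eV.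

The energies remain. Their convention is this: what follows is electronic energy at ωB97M-V/def2-TZVP on geometries from B3LYP-D3(BJ)/def2-SVP in the gas phase wherever nothing else is named, with each barrier counted from the complex of the two partners. The cost of reaching the saddle point can be split between the two molecules, and the 15.6 kcal/mol of electronic energy to distort partner A, the 8.6 kcal/mol of electronic energy to distort partner B and the electronic interaction energy of -10.8 kcal/mol between them add up to the barrier of 13.4 kcal/mol in electronic energy above the separated molecules at B3LYP-D3(BJ)/def2-SVP in the gas phase. The ring closure itself comes with a -69.6 kcal/mol reaction energy in electronic energy between the minima at the two ends of the path at ωB97M-V/def2-TZVP//B3LYP-D3(BJ)/def2-SVP in the gas phase. From the complex, the calculation finds a barrier in electronic energy above the complex of the two partners at ωB97M-V/def2-TZVP//B3LYP-D3(BJ)/def2-SVP in the gas phase that comes to 22.3 kcal/mol. Set against this number, the blind forecast of 15.5 kcal/mol for the barrier in electronic energy above the complex of the two partners at ωB97M-V/def2-TZVP//B3LYP-D3(BJ)/def2-SVP in the gas phase lies 6.8 kcal/mol under the calculated value.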